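`Fc1cc(F)cc([C+]([CH:5]=[CH2:4])[CH:6]=[CH2:9])c1>>Fc1cc(F)cc(C2=[CH:6][CH2:9][CH2:4][CH+:5]2)c1`

`c1cc([C+]([CH:5]=[CH2:4])[CH:6]=[CH2:9])co1>>c1cc(C2=[CH:6][CH2:9][CH2:4][CH+:5]2)co1`

The pair shown is made of two reactions of a single class: each time, from left to right as drawn, a 4 pi electrocyclic ring closure of a pentadienyl cation.

Single change between the two structures: a 3,5-difluorophenyl group in the 3,5-difluorophenyl member, a 3-furyl group in the 3-furyl member. One account of the bonds does for both. Left-hand side: an open-chain cation. An unlabelled central carbon carries the positive charge, the changed group and two vinyl arms, one running from C5 to C4 and the other from C6 to C9, each with a terminal double bond. Right-hand side: a five-membered ring of the central carbon, C5, C4, C9 and C6. The positive charge is now drawn on C5, and the central carbon has its double bond to C6. The new bond is C4-C9, which closes the ring. C4-C5 drops to a single bond, and C6-C9 drops to a single bond. No pair of atoms loses its bond altogether. The changed group sits directly on the central carbon on both sides, so it is on the atom that holds the drawn charge on the left and the drawn ring double bond on the right. From that carbon, C5 and C6 are one bond away, C4 and C9 two.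

Lower means more negative or less positive, and a lower member is named only where the two differ by more than 1.0 kcal/mol; at neither level is a structure relaxed again: reactants and products stand as optimised at B3LYP-D3(BJ)/def2-SVP; for both members the reaction energy is taken between the reactant and the product, each at its lowest located minimum, right-hand side less left-hand side; gas phase and electronic energy are common to the four reaction energies.

The 3,5-difluorophenyl member's reaction energy at B3LYP-D3(BJ)/def2-SVP amounts to -12.2 kcal/mol, the 3-furyl member's to -7.4 kcal/mol; the two differ by 4.8 kcal/mol, with the 3,5-difluorophenyl member the lower.

At ωB97M-V/def2-TZVP the 3,5-difluorophenyl member shows a reaction energy of -16.6 kcal/mol, the 3-furyl member one of -10.6 kcal/mol: a difference of 6.0 kcal/mol, and the 3,5-difluorophenyl member lies lower.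

Run the 3-furyl member's reaction forwards and the 3,5-difluorophenyl member's backwards, on paper: the energy of that exchange is the 3-furyl member's reaction energy less the 3,5-difluorophenyl member's.

As the level changes, the 3,5-difluorophenyl member's reaction energy shifts by -4.4 kcal/mol, the 3-furyl member's by -3.2 kcal/mol; the difference reads +4.8 kcal/mol at B3LYP-D3(BJ)/def2-SVP and +6.0 kcal/mol at ωB97M-V/def2-TZVP and so changes by 1.2 kcal/mol.

In this class, where 48 pairs of 35 reactions are counted, by size, reaction energies shift by 3.3 kcal/mol in the median and differences change by 1.6 kcal/mol; eight in ten differences change by no more than 3.0 kcal/mol; ranking is possible at B3LYP-D3(BJ)/def2-SVP for 46 pairs: at ωB97M-V/def2-TZVP the ranking comes out the same in 43, opposite in none, too close to call in 3; this pair is one of the pairs counted for the class.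

Looking ahead to the next pair of this class, carry the difference at B3LYP-D3(BJ)/def2-SVP over unchanged; eight times out of ten the difference at ωB97M-V/def2-TZVP lies within 3.0 kcal/mol of that; the ranking is kept in 43 of 46 ranked pairs; single reaction energies are shifted at least twice as much, 3.3 kcal/mol against 1.6 kcal/mol in the median; the accuracy of either level is not what these counts test.

In this pair the difference changes by 1.2 kcal/mol, within the rule's 3.0 kcal/mol; the 3,5-difluorophenyl member stays the lower member, at B3LYP-D3(BJ)/def2-SVP and at ωB97M-V/def2-TZVP.

How often such an estimate holds was counted on some computed cases of the class; for further cases it may hold less often.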